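`[CH2:8]=[S+:3][O-:5].c1coc([C:2]#[CH:7])n1>>c1coc([C:2]2=[CH:7][O:5][S:3][CH2:8]2)n1`

`N#CC[C:8](CC#N)=[S+:3][O-:5].c1coc([C:2]#[CH:7])n1>>N#CC[C:8]1(CC#N)[S:3][O:5][CH:7]=[C:2]1c1ncco1`

Read from left to right, both reactions drawn here are of one class: each is a 1,3-dipolar cycloaddition of a sulfine (a thiocarbonyl oxide) to an alkyne.

The same alkyne enters both the hydrogen member and the cyanomethyl member: an oxazole ring, five atoms with one oxygen and one nitrogen, carrying an ethynyl group on the ring carbon between those two heteroatoms. C2 is the alkyne carbon attached to the ring, and C7 is the terminal carbon with its hydrogen. The other partner in both members is a sulfine: C8 is double-bonded to S3, which carries a positive charge, and S3 is bonded to O5, which carries a negative charge.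

Two bonds form, the same two in both members: C8-C2 and O5-C7. C8-S3 drops to a single bond. C2-C7, a triple bond in the alkyne, is drawn as a double bond in the product. No bond breaks as drawn.

The one change lies on C8. In the hydrogen member, C8 carries two hydrogens and is a plain methylene end. In the cyanomethyl member, both hydrogens are replaced by cyanomethyl groups, each a methylene with a cyano group on it. The varied group therefore sits directly on an atom that takes a new bond, with a methylene between each cyano group and C8.

Each product is a neutral five-membered ring of C2, C7, O5, S3 and C8, with the oxazole attached at C2. The ring of the cyanomethyl member's product holds both cyanomethyl groups on C8.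

All barriers here are electronic energies in the gas phase; a barrier means, for both members, the height above the separated molecules; no lower barrier is named where the two lie within 1.0 kcal/mol; the geometries come from B3LYP-D3(BJ)/def2-SVP for both levels.

The hydrogen member's barrier stands at 8.6 kcal/mol and the cyanomethyl member's at 5.9 kcal/mol at B3LYP-D3(BJ)/def2-SVP: the cyanomethyl member has the lower one, by 2.7 kcal/mol.

The hydrogen member comes to a barrier of 16.1 kcal/mol at B3LYP-D3(BJ)/def2-TZVP, the cyanomethyl member to one of 15.1 kcal/mol: 1.0 kcal/mol apart, and so too close to call.

From B3LYP-D3(BJ)/def2-SVP to B3LYP-D3(BJ)/def2-TZVP the hydrogen member's barrier moves by +7.5 kcal/mol and the cyanomethyl member's by +9.2 kcal/mol; with its sign, as the cyanomethyl member's barrier less the hydrogen member's, the gap reads -2.7 kcal/mol and then -1.0 kcal/mol: a move of 1.7 kcal/mol.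

Taking the counted pairs of the class together, 562 pairs of 457 reactions, barriers move by 8.1 kcal/mol in the median, gaps by 0.6 kcal/mol, each taken without its sign; in eight of ten pairs the gap moves by 1.0 kcal/mol at most; the order that is called at B3LYP-D3(BJ)/def2-SVP, in 276 pairs, stands at B3LYP-D3(BJ)/def2-TZVP in 217, is turned round in none and is too close to call in 59; this pair is one of those counted.

For a further pair of this class, the gap at B3LYP-D3(BJ)/def2-SVP stands for the gap at B3LYP-D3(BJ)/def2-TZVP, give or take 1.0 kcal/mol in eight cases of ten; the barriers themselves move at least twice as far: 8.1 kcal/mol in the median against 0.6 kcal/mol; how true either level is lies outside these numbers.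

For this pair the gap's move is 1.7 kcal/mol: beyond the 1.0 kcal/mol of eight in ten; the cyanomethyl member has the lower barrier at B3LYP-D3(BJ)/def2-SVP; at B3LYP-D3(BJ)/def2-TZVP the two are too close to call.

How often such an estimate holds was counted on some computed cases of the class; for further cases it may hold less often.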